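`CC(C)C[C@H:8]([CH3:2])[N+:7](C)(C)[O-:6]`

H2-O6 has to form, H2-C2 has to break and C8-N7 has to break in `CC(C)C[C@H:8]([CH3:2])[N+:7](C)(C)[O-:6]>>CC(C)C[CH:8]=[CH2:2].C[N:7](C)[OH:6]`. The step drawn here, read from left to right, is a Cope elimination. On the left stands one molecule, the amine oxide `CC(C)C[C@H:8]([CH3:2])[N+:7](C)(C)[O-:6]`. N7 carries a formal positive charge and is bonded to four groups: O6, two methyl groups and C8. O6 carries the formal negative charge. C8 is a stereocentre, and besides N7 it bears one hydrogen, an isobutyl group and the methyl carbon C2. H2 is one of the three hydrogens on C2. That hydrogen passes from C2 to O6, which is the oxygen on N7: the H2-C2 bond breaks and the H2-O6 bond forms. The C8-N7 bond breaks as well, and C2-C8 rises to a double bond. One molecule gives two here. The first product is the alkene `CC(C)C[CH:8]=[CH2:2]`, with C2 as its methylene end and the isobutyl group on C8. The second is the hydroxylamine `C[N:7](C)[OH:6]`, in which O6 holds the former H2 and N7 holds O6 and the two methyl groups. Both products are drawn as neutral molecules. The geometries are those optimised in the gas phase, and a solvent model enters by single-point energies on them; every barrier here is an electronic energy at B3LYP-D3(BJ)/def2-SVP; a barrier is counted from the reactant at its lowest located minimum. In the gas phase this step's barrier is 17.5 kcal/mol; in a conductor-like polarizable continuum model of toluene it is 20.4 kcal/mol: a change of +2.9 kcal/mol. Across the 73 steps counted in this class, eight of ten shifts lie from +1.4 kcal/mol to +3.0 kcal/mol, around a median of +2.4 kcal/mol; this step belongs to those counted and lies within that span. With a further step of the class in view, to get the barrier in the conductor-like model of toluene, add 2.4 kcal/mol to the one in the gas phase; the margin that goes with the estimate is 1.0 kcal/mol, the span's greatest distance from the median; the margin takes up the spread of the shift: how near a continuum model comes to a real solvent is another matter. For the step at hand, 17.5 kcal/mol plus 2.4 kcal/mol gives 19.9 kcal/mol; computed in the conductor-like model of toluene, the barrier is 20.4 kcal/mol; the two lie 0.5 kcal/mol apart, inside the margin; without the 2.4 kcal/mol of the rule the gap is 2.9 kcal/mol. On the same geometries the more reliable ωB97M-V/def2-TZVP gives this step a gas-phase barrier of 26.6 kcal/mol.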